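`[CH2:4](c1cc(cc(c1)C(F)(F)F)C(F)(F)F)[N:5]1[CH2:8][CH2:3][CH2:7][CH2:2][C@@H:1]1[CH2:6]Cc1c2cc(C#N)ccc2[nH]c1`

A benzyl group carrying trifluoromethyl groups at both meta positions sits on the ring nitrogen N5, and a tether beginning at C6 sits on the neighbouring ring carbon C1 and runs to an indole bearing a cyano group. The molecule is `[CH2:4](c1cc(cc(c1)C(F)(F)F)C(F)(F)F)[N:5]1[CH2:8][CH2:3][CH2:7][CH2:2][C@@H:1]1[CH2:6]Cc1c2cc(C#N)ccc2[nH]c1`. The moving part is the saturated ring C1-C2-C7-C3-C8-N5, closed by the bond between N5 and C1. No bond forms or breaks: this is a piperidine ring moving out of its chair. The ring atoms C2, C7, C3 and C8 are methylene carbons, while C1 is a stereocentre and N5 carries the benzylic carbon C4. Energies and structures are those of OrbMol v2, which is a neural network potential. In the chair, C6 on C1 is equatorial and C4 on N5 is axial. The path starts from this chair, which need not be the lower one.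

The forecaster began from the bare saturated carbocycle, whose crest and twist-boat set the baseline, and judged that putting nitrogen at N5 would trim both values a little, given shorter bonds to nitrogen, softer torsions about it and fewer axial hydrogens. The starting chair struck the forecaster as not the best available, with the benzylic C4 and its electron-poor aryl ring axial on N5 and pressed against ring hydrogens, even though that position was mistakenly thought to avoid a gauche contact with the C6 chain on C1; an axial C4 is in fact still gauche to the equatorial C6. Leaving the chair was thought likely to relieve this axial strain, as the twist would let C4 splay outward and the end state would sit below the baseline. The forecaster also reasoned that the twist would bring C6 and C4 into a tighter torsional relationship about the C1-N5 bond, handing back part of the gain. Nitrogen was judged soft enough to flatten at the crest and ease the eclipsing cost, which would trim the barrier somewhat. The tether to the indole and the fluorinated benzyl group were treated mainly as spectators, apart from a possible dispersion contact between the aromatic rings. The forecast therefore settled on a barrier a little below the carbocyclic value and a twist-boat lying above the start.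

The answer now turns from reasoning to the calculated path. A chair stands at the start and a twist-boat at the end. The potential imitates ωB97M-V with def2-TZVPD. The total pucker of the ring goes from 0.56 Å in the chair to 0.55 Å at the top and to 0.76 Å in the twist-boat. The sum of the three bond angles at N5 goes from about 340° in the chair to 336° at the top and to about 340° in the twist-boat. The guess that nitrogen would flatten at the crest did not hold on this path. How far does the ring climb? Gas-phase electronic energy is meant, measured from the starting form. Leaving the chair costs a barrier of 9.4 kcal/mol. The path began from one initial conformer. The forecast of 9.5 kcal/mol for the barrier ended up 0.1 kcal/mol too high. Counted from the start, the final form is 5.1 kcal/mol higher. The guess for the end minus the start, 4.2 kcal/mol, was 0.9 kcal/mol too low. The twist-boat is held by a return barrier of 4.3 kcal/mol. The step ends before the opposite chair, which was left out.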